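Bonds to make and break, as drawn: `O=[c:6]1[o:3][n:7][c:8](-[c:9]2ccc(-c3ccncc3)nc2)[o:5]1>>O=[C:6]=[O:3].c1cc(-c2cc[c:9]([N:7]=[C:8]=[O:5])cn2)ccn1`. The reactant is a single molecule: a five-membered ring of two carbons, two oxygens and one nitrogen, carrying a pyridine ring that bears a second pyridine ring. Going round by label, C6 is a carbonyl carbon with an exocyclic oxygen, and it sits between O3 and O5. O3 is joined to N7, N7 to C8, and C8 closes the ring through O5. C8 also carries C9, a carbon of the inner pyridine ring. The two ring neighbours of C9 are both carbons, and one of them stands next to the ring nitrogen. The outer pyridine ring sits para to C9, on the carbon on the other side of that nitrogen, and is attached through the carbon para to its own nitrogen. C9-C8 breaks and C9-N7 forms: the inner pyridine ring moves over from C8 to N7. N7-O3 breaks and C6-O5 breaks, which opens the five-membered ring at two places. C6 leaves with O3 and its exocyclic oxygen as carbon dioxide, and O3-C6 rises to a double bond. The other product is an isocyanate on the inner pyridine ring: C9 now bears N7, N7 bears C8, and C8-O5 rises to a double bond. Of this reaction's class 50 reactions are computed by us and summarised on a card (the numbers of one class's reactions, counted together); each is, as drawn, a loss of carbon dioxide from a dioxazolone to an isocyanate (the Lossen type); these reactions all start from a 1,4,2-dioxazol-5-one whose position 3 bears a pyridin-3-yl ring with a group at its own position 6. A barrier counts from the minimum at the reactant end of the path; all energies are electronic, at ωB97M-V/def2-TZVP//B3LYP-D3(BJ)/def2-SVP in the gas phase. The barriers on the card centre on a median of 44.5 kcal/mol and, for eight of ten, stay between 44.1 kcal/mol and 45.0 kcal/mol. The card's test on itself: each member is left out in turn and given the median of the others; the mean absolute error is 0.3 kcal/mol, and 100% of the estimates lie within two kcal/mol. The other members' median gives this reaction 44.5 kcal/mol. This reaction's own calculation finds a barrier of 45.0 kcal/mol. Of the card's barriers eight in ten fill a range, and this one lies at its upper edge, within 0.1 kcal/mol of that end. The estimate is 0.5 kcal/mol too low; this miss is larger than the card's mean error, 0.3 kcal/mol. At the saddle point, in eight of ten of the card's reactions C9-N7 measures between 2.13 Å and 2.16 Å; the card's estimate is 2.15 Å, the calculated length 2.15 Å; in eight of ten of the card's reactions C9-C8 measures between 1.52 Å and 1.53 Å; the card's estimate is 1.52 Å, the calculated length 1.52 Å; in eight of ten of the card's reactions N7-O3 measures between 1.91 Å and 1.95 Å; the card's estimate is 1.93 Å, the calculated length 1.92 Å; in eight of ten of the card's reactions C6-O5 measures between 2.06 Å and 2.20 Å; the card's estimate is 2.13 Å, the calculated length 2.14 Å.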